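Which bonds change in the step below, and how high is its barrier? The reactant `C[n:3]1[n:1][c:8](-c2cccc(F)c2)[o:6][c:4]1=O` bears a methyl group on N3, next to the reacting C4; C8 bears a phenyl group with a fluorine in the meta position, and C4 bears a carbonyl oxygen. The step as drawn is `C[n:3]1[n:1][c:8](-c2cccc(F)c2)[o:6][c:4]1=O>>C[N-:3][N+:1]#[C:8]c1cccc(F)c1.O=[C:4]=[O:6]`. The step drawn here, read from left to right, is a loss of carbon dioxide from a 1,3,4-oxadiazol-2(3H)-one to a nitrile imine.

The reactant is a five-membered ring of two nitrogens, two carbons and one oxygen. Around that ring, N3 is joined to N1 and to C4, N1 is joined to C8 by a double bond, and O6 links C8 to C4. N1 carries no substituent. Two ring bonds break, C8-O6 and N3-C4, and these two cuts divide the ring into a chain of three atoms, N3, N1 and C8, and a unit of two atoms, C4 and O6.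

In the unit of two atoms, C4 keeps its carbonyl oxygen and C4-O6 rises to a double bond: this is `O=[C:4]=[O:6]`, with C4 bearing two double bonds to oxygen. In the chain of three atoms, C8-N1, a double bond in the ring, is a triple bond in `C[N-:3][N+:1]#[C:8]c1cccc(F)c1`. C8 there bears the fluorinated phenyl group and nothing else beyond N1. N1 now carries a formal positive charge, and N3 carries a formal negative charge beside its methyl group. N1-N3 is drawn as a single bond on both sides of the reaction.

Geometries from B3LYP-D3(BJ)/def2-SVP; on them electronic energies in the gas phase, barriers from the reactant at its lowest located minimum. This step's barrier reads 55.3 kcal/mol at B3LYP-D3(BJ)/def2-SVP and 52.7 kcal/mol at B3LYP-D3(BJ)/def2-TZVP, a move by -2.6 kcal/mol. Over 83 steps of the class, computed alike, that change has a median of -2.7 kcal/mol; its middle eight tenths run from -3.3 kcal/mol to -2.5 kcal/mol: this step lies inside that span. In eight of ten or more of these steps the class's median, added to the barrier at B3LYP-D3(BJ)/def2-SVP, gave the barrier at B3LYP-D3(BJ)/def2-TZVP to within 0.6 kcal/mol: on a next step of the class computed alike allow for that much. For this step too the sum came within the allowance: 52.6 kcal/mol, 0.1 kcal/mol from its barrier at B3LYP-D3(BJ)/def2-TZVP; with nothing added the two barriers lie 2.6 kcal/mol apart; this step is one of the 83 steps counted. On the same geometries the more reliable ωB97M-V/def2-TZVP gives this step a barrier of 61.9 kcal/mol.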